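Which bonds have to be made in `C/[N:8]=[N+:6](/C)[O-:9].COC(=O)[CH:1]=[CH2:3]>>COC(=O)[C@@H:1]1[N:8](C)[N:6](C)[O:9][CH2:3]1`? Two, and you can read them off the labels: N8-C1 forms and O9-C3 forms. And which have to be broken? None outright, as drawn: N8-N6 drops to a single bond and C1-C3 drops to a single bond, while N6-O9 is drawn single on both sides.

Now take the partners one at a time. In `C/[N:8]=[N+:6](/C)[O-:9]` you have a chain of three atoms, N8, N6 and O9. N8 carries a methyl group and is doubly bonded to N6. N6 carries the second methyl group and the oxygen, with a formal plus charge on N6 and a formal minus charge on O9. In `[CH2:3]=[CH:1]C(=O)OC` you have two alkene carbons: C1 carries the ester group and one hydrogen, and C3 is the methylene end.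

Which end goes to which? Read the product, `COC(=O)[C@H:1]1[CH2:3][O:9][N:6](C)[N:8]1C`: N8 is tied to C1, the carbon with the ester group, and O9 is tied to C3, the methylene end. So both ends of the three-atom chain land on the two alkene carbons, and a ring closes: going round it you meet C1, N8, N6, O9 and C3, five atoms in all. What has happened to the formal charges? They are gone: as drawn, the product is neutral at every atom, and each nitrogen has three single bonds, one of them to its methyl group. No hydrogen moves, and the ester group is drawn unchanged on C1, which is now a stereocentre.

What does the saddle point look like? In the calculation N8-C1 and O9-C3 form in the same step, the reacting atoms form a ring of five atoms at the transition state, and its shape is exo, with the ester carbonyl group s-cis to the reacting C1-C3 double bond. How high is the barrier for this step, then?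

Each number in a solvent rests on single points at the gas-phase geometries, in electronic energy at B3LYP-D3(BJ)/def2-SVP, and is set against the gas phase; the barrier is counted from the complex of the two partners; up to 0.5 kcal/mol counts as about the same. The calculation gives this step a barrier of 28.1 kcal/mol in the gas phase. In the conductor-like model acetonitrile lowers the barrier by 0.1 kcal/mol and toluene lowers it by 0.1 kcal/mol: both count as about the same as in the gas phase. In SMD acetonitrile lowers the barrier by 0.6 kcal/mol and toluene lowers it by 0.3 kcal/mol: the second counts as about the same as in the gas phase. Which of the two continuum models is used, the conductor-like one or SMD, moves the barrier by no more than 0.5 kcal/mol for either solvent. By charge is meant the IAO charge. The labelled atoms are N8, N6 and O9, the two nitrogens and the oxygen of the one reactant, and C1 and C3, the two alkene carbons of the other; N8-C1 and O9-C3 are the new bonds, N8-N6 drops to a single bond, C1-C3 drops to a single bond, and N6-O9 is drawn single on both sides. Signs aside, the labelled atoms bear 0.37 e less charge at the transition state than at the reactant end of the path. Take 100 steps computed alike whose labelled atoms bear over 0.10 e less charge, signs aside, at the transition state: acetonitrile in the conductor-like model lowers the barrier in 31 of them, leaves it about the same in 37 and raises it in 32; this step is among the 37 with about the same barrier; in SMD acetonitrile lowers this step's barrier.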